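`[CH3:6][OH:7].COC[C:8](c1ccco1)=[O:3]`

The carbonyl carbon C8 carries a furan ring and a methoxymethyl group, and O3 is its carbonyl oxygen. The partner is methanol: C6 carries three hydrogens, one of them H6, and O7 carries H7. The step as drawn is `[CH3:6][OH:7].COC[C:8](c1ccco1)=[O:3]>>[CH2:6]=[O:7].COC[C@H:8](c1ccco1)[OH:3]`.

As drawn, from left to right, this step is an uncatalysed transfer of two hydrogens from an alcohol to a carbonyl group.

Which bonds change? H6-C8 and H7-O3 form, while H6-C6 and O7-H7 break. C6-O7 rises to a double bond, and C8-O3 drops to a single bond. The products are formaldehyde and a secondary alcohol with a new stereocentre at C8.

What should the climb cost? The forecaster pictured both hydrogens moving in one cyclic arrangement. The forecaster pictured the hydrogen between the carbons as hydride-like and the one between the oxygens as proton-like. The saddle point should demand much charge separation with no metal or Lewis acid present. Conjugation with the furan ring should stabilize the ketone and make C8 harder to pyramidalize. The forecaster judged the methoxymethyl group to help only slightly. Methanol should be the weakest donor among simple alcohols.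

What of the balance between the two sides? The forecaster reasoned that reducing the ketone would release less energy than dehydrogenating methanol would cost. Formaldehyde should have the least stabilized carbonyl, and furan conjugation should further stabilize the ketone. The transfer should therefore run uphill.

How high is the barrier, then? Energies are given in electronic energy at ωB97M-V/def2-TZVP//B3LYP-D3(BJ)/def2-SVP in the gas phase, unless something else is named, and a barrier is counted from the separated molecules. The calculation arrives at a barrier of 32.9 kcal/mol in electronic energy above the separated molecules at ωB97M-V/def2-TZVP//B3LYP-D3(BJ)/def2-SVP in the gas phase. The blind forecast of 46.0 kcal/mol for the barrier in electronic energy above the separated molecules at ωB97M-V/def2-TZVP//B3LYP-D3(BJ)/def2-SVP in the gas phase was 13.1 kcal/mol too high.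

Does that one number say it all? Next in line stands a barrier of 29.7 kcal/mol in electronic energy with zero-point energy above the separated molecules at ωB97M-V/def2-TZVP//B3LYP-D3(BJ)/def2-SVP in the gas phase. One step on lies a barrier of 28.9 kcal/mol in enthalpy above the separated molecules at ωB97M-V/def2-TZVP//B3LYP-D3(BJ)/def2-SVP in the gas phase. Passing to free energy yields a barrier of 40.8 kcal/mol in free energy (harmonic, 1 atm) above the separated molecules at ωB97M-V/def2-TZVP//B3LYP-D3(BJ)/def2-SVP in the gas phase.

What do the soft vibrations do? The treatment of low modes after Grimme gives each vibration an entropy between that of a harmonic oscillator and that of a free rotor, closer to the rotor the softer the vibration, while zero-point energy and enthalpy stay harmonic. This treatment brings a barrier of 41.7 kcal/mol in free energy (low modes after Grimme, 1 atm) above the separated molecules at ωB97M-V/def2-TZVP//B3LYP-D3(BJ)/def2-SVP in the gas phase.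

And the standard state? Two figures belong to the other choice: a barrier of 38.9 kcal/mol in free energy (harmonic, 1 M) above the separated molecules at ωB97M-V/def2-TZVP//B3LYP-D3(BJ)/def2-SVP in the gas phase and a barrier of 39.8 kcal/mol in free energy (low modes after Grimme, 1 M) above the separated molecules at ωB97M-V/def2-TZVP//B3LYP-D3(BJ)/def2-SVP in the gas phase.

Where does the step lead? The step has a reaction energy of 6.9 kcal/mol in electronic energy between the separate, relaxed molecules of the two sides at ωB97M-V/def2-TZVP//B3LYP-D3(BJ)/def2-SVP in the gas phase. The blind forecast of 10.0 kcal/mol for the reaction energy in electronic energy between the separate, relaxed molecules of the two sides at ωB97M-V/def2-TZVP//B3LYP-D3(BJ)/def2-SVP in the gas phase was 3.1 kcal/mol too high. The path has a reaction energy of 10.4 kcal/mol in electronic energy between the minima at the two ends of the path at ωB97M-V/def2-TZVP//B3LYP-D3(BJ)/def2-SVP in the gas phase. Its geometry level has a reaction energy of 14.3 kcal/mol in electronic energy between the minima at the two ends of the path at B3LYP-D3(BJ)/def2-SVP in the gas phase.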